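Let us start with what the forecaster could see, and what not. On the board it had the two structures, the two bonds that change, the level and the medium. It had no energy, no length and no bond order from any calculation.

Here is the reactant, `c1nc([NH2:4])[cH:7]o1`. It is a five-membered ring with one oxygen and one nitrogen, and an amino group hangs from the ring carbon that stands beside C7. C7 carries H7 and has the ring oxygen as its other neighbour. Here is the product, `c1nc([NH3+:4])[c-:7]o1`. The nitrogen N4 now bears three hydrogens and a formal positive charge, and C7 bears a formal negative charge. The bookkeeping is short: C7-H7 breaks, and N4-H7 forms. A single ring carbon separates C7 from N4, and H7 has to cross that gap inside one molecule.

Now the reasoning from the drawings alone. The forecaster reasoned that the hydrogen would have to travel through a tight four-centred arrangement of C7, the bridging carbon, N4 and H7. It expected the angle at the migrating hydrogen to be pushed away from linear, and it expected such a passage to be costly. The forecaster judged that the product, with its separated charges and nothing around it to screen them, should lie high above the neutral reactant. It thought that the neighbouring oxygen and the adjacent positive nitrogen would help the carbanion only to a limited degree. The forecaster argued that the amino group would give up its conjugation with the ring. The forecaster concluded that no driving force would ease the saddle point.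

From that energetic picture the forecaster inferred that the transition state should look like the product, that is, late. It expected the old bond to C7 to be stretched already and the new bond to N4 to be close to made, though it thought that the four-centred constraint would keep both distances moderately long. It guessed that the barrier would stand only a little above the reaction energy.

So much for the drawings; we turn to the geometry of the saddle point. H7 starts out with C7-H7 measuring 1.08 Å at the reactant end of the path. At the top of the path the optimised structure has C7-H7 measuring 1.54 Å at the transition state. On this breaking bond, the forecast of 1.40 Å for C7-H7 is 0.14 Å shorter than the calculated value and counts as a hit. The other side of the hydrogen is the contact to nitrogen, and there we find N4-H7 measuring 1.32 Å. The forecast of 1.30 Å for N4-H7 is 0.02 Å shorter than the calculated value and counts as a hit. For reference, the finished bond shows N4-H7 measuring 1.03 Å at the product end of the path. The saddle point carries a single imaginary frequency of 1531i cm-1, and the motion is that of H7 between its two partners.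

How far along are the two bonds when the hydrogen sits there? We need a convention for that: the bond orders are of Wiberg's kind, in the IAO basis and the charges are IAO charges, at B3LYP-D3(BJ)/def2-SVP. The calculation finds a C7-H7 bond order of 0.43 at the transition state and an N4-H7 bond order of 0.46. Expressed as progress, C7-H7 has made 57% of its change in bond order, and N4-H7 has made 55% of its change in bond order. As for the course of the transfer, along the path C7-H7 and N4-H7 change together, and the path has a single stage. Where the saddle point lies on the way from reactant to product is then the next question on the board: the blind forecast that the transition state would be late does not hold: this is a central transition state.

What remains is the height of the climb. Before we write any energy down, the convention: the level is ωB97M-V/def2-TZVP//B3LYP-D3(BJ)/def2-SVP in the gas phase and the energies are given in electronic energy, unless something else is named; a barrier is counted from the minimum at the reactant end of the path. The far end of the path comes with a reaction energy in electronic energy between the minima at the two ends of the path at ωB97M-V/def2-TZVP//B3LYP-D3(BJ)/def2-SVP in the gas phase that comes to 63.7 kcal/mol. Two other functionals were applied to the same geometries, and we note them in passing. One of them yields a barrier of 80.9 kcal/mol in electronic energy above the minimum at the reactant end of the path at B3LYP-D3(BJ)/def2-SVP in the gas phase. The other yields a barrier of 81.3 kcal/mol in electronic energy above the minimum at the reactant end of the path at M06-2X/def2-TZVP//B3LYP-D3(BJ)/def2-SVP in the gas phase. Our reference value is a barrier of 80.6 kcal/mol in electronic energy above the minimum at the reactant end of the path at ωB97M-V/def2-TZVP//B3LYP-D3(BJ)/def2-SVP in the gas phase. Against that number, the blind forecast of 62.0 kcal/mol for the barrier in electronic energy above the minimum at the reactant end of the path at ωB97M-V/def2-TZVP//B3LYP-D3(BJ)/def2-SVP in the gas phase lies 18.6 kcal/mol under the calculated value. At this level, the barrier also stands further above the reaction energy than the forecaster guessed.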